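To the forecaster, the step looked like a shift of an alkyl carbon from one atom of a nitrogen-oxygen pair to its neighbour. The forecaster reasoned that the product, drawn with a positive nitrogen and a negative oxygen, would gain little support for its separated charges without a surrounding medium. It reasoned that the product should therefore lie above the reactant in energy, and that the transition state should for that reason be late. The forecaster pictured the migrating carbon bridging the two heteroatoms in a tight arrangement of three centres. It argued that a primary carbon could not stabilise cationic or radical character in the bridging position. It thought that the nitrogen lone pair would be a weak receiver of the carbon, and that the oxygen would give up a covalent bond only at a cost. The forecaster judged that the hydroxyl group on the carbon next to nitrogen would not ease the shift. The forecaster concluded that the barrier should be high. For the geometry it expected both partial bonds to be stretched, and it expected the forming bond to be the shorter of the two because the transition state was thought to be late.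

The structures as drawn are these. The reactant `CC(O)[NH:3][O:8][CH2:2]C` carries the ethyl group on oxygen: its methylene carbon C2 is bonded to O8, and O8 is bonded to N3, which also bears a hydrogen and the hydroxyethyl group. In the product `C[C@H](O)[N@@H+:3]([O-:8])[CH2:2]C` the ethyl group stands on nitrogen, N3 has a formal positive charge and O8 a formal negative one. Two bonds change: C2-N3 forms and C2-O8 breaks. The nitrogen-oxygen bond is drawn single on both sides, so C2, N3 and O8 make up a ring of three atoms at the saddle point.

For that ring the calculation gives C2-N3 at 1.88 Å and C2-O8 at 1.96 Å at the transition state. On the terms used next: by bond order is meant the Wiberg bond order in the IAO basis, by charge the IAO charge, at B3LYP-D3(BJ)/def2-SVP on the data set's geometries. The calculation assigns a C2-N3 bond order of 0.45 at the transition state and a C2-O8 bond order of 0.36. On how far each bond has changed: C2-N3 stands at 48% of its change in bond order, and C2-O8 stands at 66% of its change in bond order. For the pair as a whole, on average the two forming and breaking bonds stand at 57% of their change in bond order. The charges in the ring show N3 with a charge of -0.14 e, C2 with a charge of 0.02 e and O8 with a charge of -0.60 e.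

The next question is the height of the saddle point, and here a convention is needed: what follows is electronic energy at B3LYP-D3/TZVP in the gas phase wherever nothing else is named, with each barrier counted from the reactant as the data set optimised it on its own. The energies are the RGD1 data set's own, at B3LYP-D3/TZVP; the set assigned the saddle point to this reaction with a trained classifier and reports no path followed from it at a DFT level; bond orders and charges are ours, at B3LYP-D3(BJ)/def2-SVP on the data set's geometries. For the forward step the calculation gives a 70.8 kcal/mol barrier in electronic energy at B3LYP-D3/TZVP in the gas phase (above the reactant as the data set optimised it on its own). Between the two sides it gives a 9.1 kcal/mol reaction energy in electronic energy at B3LYP-D3/TZVP in the gas phase (between the molecules of the two sides, each as the data set optimised it on its own). For the way back it gives a 61.7 kcal/mol reverse barrier in electronic energy at B3LYP-D3/TZVP in the gas phase (above the product as the data set optimised it on its own).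

The verdicts come item by item. On the barrier: the blind forecast of 58.0 kcal/mol for the barrier in electronic energy at B3LYP-D3/TZVP in the gas phase (above the reactant as the data set optimised it on its own) was 12.8 kcal/mol too low. On the position of the saddle point: the blind forecast that the transition state would be late does not hold: the saddle point is central. On the forming bond: the blind forecast of 1.95 Å for C2-N3 at the transition state was 0.07 Å too long, which counts as a hit. On the breaking bond: the forecast of 2.05 Å for C2-O8 was 0.09 Å too long, which counts as a hit.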